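`O=[C:7]=[C:4](F)F.FC(F)(F)[C:1]#[CH:3]>>O=[C:7]1[C:4](F)(F)[CH:3]=[C:1]1C(F)(F)F`

`O=[C:7]=[C:4](F)F.CO[C:1]#[CH:3]>>CO[C:1]1=[CH:3][C:4](F)(F)[C:7]1=O`

As drawn, from left to right, either reaction is a [2+2] cycloaddition of a ketene with an alkyne to a cyclobutenone.

The trifluoromethyl member and the methoxy member start from the same ketene, `O=[C:7]=[C:4](F)F`: its carbonyl carbon C7 is double-bonded to C4, which carries two fluorine atoms. The partner in each is a terminal alkyne with a triple bond C1-C3, where C3 carries a hydrogen atom and C1 a substituent. In the trifluoromethyl member that substituent is the trifluoromethyl group, attached to C1 through its carbon; in the methoxy member it is the methoxy group, attached to C1 through its oxygen. This group is the one change between the two reactions, and it sits directly on C1, an atom that gains a new bond. In both members two bonds form: C4-C3 joins the fluorinated ketene carbon to the hydrogen-bearing alkyne carbon, and C7-C1 joins the carbonyl carbon to the substituted alkyne carbon. No bond breaks. C4-C7 drops to a single bond, and C1-C3 drops to a double bond. The ring of each product holds four carbon atoms. In that ring, C7 keeps its oxygen as a ketone carbonyl, C4 keeps both fluorine atoms, and the substituent stays on C1, at the ring double bond and beside C7.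

Two barriers that lie 1.0 kcal/mol or less apart count as too close to call; either member's barrier starts from the separated molecules; one set of geometries, from B3LYP-D3(BJ)/def2-SVP, serves both kinds of energy, and the harmonic frequencies come from there too; the numbers compared are barriers at B3LYP-D3(BJ)/def2-SVP in the gas phase; for the free energies every molecule counts as an ideal gas at 1 atm and 298.15 K; two freely moving molecules have become one body at the saddle point, which trades translation and rotation for vibration, and the free energy counts this trade where the electronic energy does not. The trifluoromethyl member comes to a barrier of 7.5 kcal/mol in electronic energy, the methoxy member to one of 2.8 kcal/mol; the methoxy member's is the lower by 4.7 kcal/mol. In free energy one finds a barrier of 18.3 kcal/mol for the trifluoromethyl member and of 14.6 kcal/mol for the methoxy member; between the two lies a gap of 3.7 kcal/mol, the methoxy member being the lower. Between electronic energy and free energy the two barriers move by +10.8 kcal/mol (the trifluoromethyl member) and +11.8 kcal/mol (the methoxy member); the gap between the two, counted as the methoxy member's barrier less the trifluoromethyl member's, changes from -4.7 kcal/mol to -3.7 kcal/mol, by 1.0 kcal/mol. Across 66 counted pairs of 59 reactions in this class, barriers move by 11.6 kcal/mol in the median, gaps by 1.0 kcal/mol, each taken without its sign; in eight of ten pairs the gap moves by 1.9 kcal/mol at most; counted over the 57 pairs whose gap is called in electronic energy: the same order in free energy in 51, the other order in none, too close to call in 6; the count takes in this pair too. Where a further pair of the class comes in, carry the gap over from electronic energy to free energy unchanged and allow 1.9 kcal/mol, which covers eight cases of ten; the barriers themselves move at least twice as far: 11.6 kcal/mol in the median against 1.0 kcal/mol; what is counted is what the change of the kind of energy does to a pair's gap, not the error of the harmonic treatment. For this pair the gap's move is 1.0 kcal/mol: within the 1.9 kcal/mol that covers eight cases of ten; the order of the two holds, with the methoxy member the lower in electronic energy as in free energy.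

How often such an estimate holds was counted on some computed cases of the class; for further cases it may hold less often.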